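What was the forecaster's first thought on seeing `c1(cc(c2c(ncnn12)N)[C:3]#[CH:5])[C@H]1[C@]([C@@H]([C@H](O1)CO)O)(C)O.[N:1](Cc1ccc(cc1)F)=[N+:9]=[N-:8]>>c1c(n2ncnc(c2c1-[c:3]1[cH:5][n:1](Cc2ccc(cc2)F)[n:9][n:8]1)N)[C@H]1[C@]([C@H](O)[C@H](O1)CO)(C)O`? The forecaster was shown the drawings, the bonds that change, the method and what was asked, and no number. The forecaster thought of distortion. It reasoned that the azide would have to bend away from linearity and that the alkyne would have to bend at both carbons before much bonding would be repaid.

What might ease that cost? The forecaster expected the alkyne's conjugation with the electron-rich fused bicyclic ring to stabilise the transition state somewhat. It thought that the benzyl group and the large sugar-bearing partner might add some dispersion contact in the gas phase, and that this gain should stay in the barrier. The forecaster judged the amino and hydroxyl groups too remote to do much directly, but was mistaken about the position of the amino group, which sits close by, peri to the alkyne. It concluded that the barrier should be a distortion cost trimmed by these gains.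

And what of the forming bonds? The forecaster reasoned that both should be long and unequal. It expected C5-N1 to be shorter than C3-N8, with the terminal carbon C5 open to attack and substantial orbital density on N1 in the bent azide. It expected C3-N8 to be the longer bond, with the aryl group on C3 able to delocalise developing charge or radical character.

This is a cycloaddition of an azide to a terminal alkyne that gives the 1,4-triazole.

What can the drawing settle? The substrate carries its alkyne on the fused ring through C3, and C5 is the terminal carbon with its hydrogen. The fluorobenzyl azide has N1 on the benzylic carbon, N9 in the middle and N8 at the end. In the product, C5-N1 and C3-N8 are new bonds of the triazole ring. The drawing holds no energy and no distance, so those have to come from elsewhere.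

Behind both energies and geometries stands OrbMol v2, a neural network potential. The potential imitates ωB97M-V with def2-TZVPD. Energies and geometries both carry a correction from a small network trained on related steps at the potential's target DFT level. Gas-phase electronic energy is meant, measured from the separate molecules.

What lies between the two sides? The step carries a -72.3 kcal/mol reaction energy, between the separated, relaxed molecules of both sides. That figure says nothing about the climb, so how high is it? The calculation shows an activation barrier of 17.9 kcal/mol. The blind forecast of 18.5 kcal/mol for the barrier came out 0.6 kcal/mol too high. The barrier belongs to a single initial conformer.

What has to be known next is how far the bonds have changed at the saddle point. GFN2-xTB supplied charges and Wiberg bond orders. The forming bonds appear as C5-N1 with a bond order of 0.28 at the transition state and C3-N8 with a bond order of 0.22. The alkyne and azide bonds appear as C5-C3 with a bond order of 2.52, N1-N9 with a bond order of 1.44 and N9-N8 with a bond order of 2.12.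

Bond orders are one measure; what about plain distances? The product side has C5-N1 of length 1.35 Å at the path's product end and C3-N8 at 1.36 Å in the path's last minimum. Now the saddle point itself, and the bond at the terminal carbon: the optimised structure shows C5-N1 measuring 2.06 Å in the transition structure. The forecast of 2.06 Å for C5-N1 turned out right to the printed digit. The bond at the ring-bearing carbon remains to be checked, and there the same structure has C3-N8 measuring 2.26 Å at the saddle. The forecast of 2.26 Å for C3-N8 turned out right to the printed digit.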